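`CO[C:3]1=[CH:8][C:2](C)(C)[S:1][CH:4]=[CH:9]1`

A: In the reactant, two methyl groups sit on C2, the saturated ring carbon bonded to S1, and a methoxy group sits on C3, which is bonded to C8 and C9. The other neighbour of S1 is C4, which carries a hydrogen, as do C8 and C9. The step as drawn is `CO[C:3]1=[CH:8][C:2](C)(C)[S:1][CH:4]=[CH:9]1>>CO/[C:3]([CH:8]=[C:2](C)C)=[CH:9]/[CH:4]=[S:1]`.

B: Which bonds have to change to get from the left side to the right?

A: S1-C2 breaks. C2-C8 rises to a double bond, S1-C4 rises to a double bond, and C3-C9 rises to a double bond. C8-C3 drops to a single bond, and C9-C4 drops to a single bond. The step drawn here, read from left to right, is a six-electron ring opening of a 2H-thiopyran, in which the bond from sulfur to the saturated ring carbon breaks, to an open-chain thiocarbonyl compound with a cis middle double bond.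

B: So a ring of six atoms becomes a chain. What would one expect from the structures alone?

A: The forecaster expected the electrons to shift around the ring in concert, so the path should run in one stage with a single transition state and no intermediate. The forecaster reasoned that the weak carbon-sulfur double bond would repay the lost ring bond poorly, so the open form should sit above the ring.

B: And the position of the transition state?

A: A step that climbs in that way should have its transition state displaced toward the open form, so the forecaster judged it late.

B: The height?

A: The forecaster thought the weak thiocarbonyl end would push the barrier up, and it reasoned that the two methyl groups and the methoxy group would pull the barrier down.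

B: Then let us follow the path from the reactant end.

A: What follows is electronic energy at B3LYP-D3(BJ)/def2-SVP in the gas phase wherever nothing else is named, with each barrier counted from the minimum at the reactant end of the path. By bond order is meant the Wiberg bond order in the IAO basis.

B: Where does the transition state lie?

A: The transition state lies at 63% of the stretch of the path in which the bonds change. The bond to look at there is S1-C2, and at 63% of the stretch of the path in which the bonds change the electronic energy at B3LYP-D3(BJ)/def2-SVP in the gas phase is 18.9 kcal/mol above the minimum at the reactant end of the path, with S1-C2 at 2.61 Å (bond order 0.28).

B: How far along the stretch does S1-C2 reach its midpoint?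

A: S1-C2 is half changed at 47% of the stretch of the path in which the bonds change. For the place of the saddle point, the blind forecast that the transition state would be late holds: judged by how far the bond change has come at the transition state, 71% (under 40% early, over 60% late), the transition state is late; the per cent of the stretch says where it lies on the way, which is another measure.

B: How high is that saddle point?

A: The calculation gives a 27.2 kcal/mol barrier in electronic energy above the minimum at the reactant end of the path at ωB97M-V/def2-TZVP//B3LYP-D3(BJ)/def2-SVP in the gas phase. The profile along the path carries an 18.9 kcal/mol barrier in electronic energy above the minimum at the reactant end of the path at B3LYP-D3(BJ)/def2-SVP in the gas phase. The blind forecast of 28.0 kcal/mol for the barrier in electronic energy above the minimum at the reactant end of the path at B3LYP-D3(BJ)/def2-SVP in the gas phase was 9.1 kcal/mol too high. The blind forecast that the path would run in one stage holds: the path runs in one stage.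

B: What does S1-C2 look like at the close of the stretch in which the bonds change?

A: At 100% of the stretch of the path in which the bonds change the electronic energy at B3LYP-D3(BJ)/def2-SVP in the gas phase is 16.8 kcal/mol above the minimum at the reactant end of the path, with S1-C2 at 2.95 Å (bond order 0.07). The point at 100% of that stretch is not the path's end: its energy stands 2.4 kcal/mol above the minimum at the product end of the path. The step has a reaction energy in electronic energy between the minima at the two ends of the path at B3LYP-D3(BJ)/def2-SVP in the gas phase that comes to 14.4 kcal/mol.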